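`[BH3-:5][NH3+:1].COc1ccccc1C[CH:9]=[O:4]`

Which of the bonds H1-O4, H5-C9, H1-N1 and B5-H5 have to be made and which broken in `[BH3-:5][NH3+:1].COc1ccccc1C[CH:9]=[O:4]>>[BH2:5][NH2:1].COc1ccccc1C[CH2:9][OH:4]`, and what does the barrier of this step come to?

The step drawn here, read from left to right, is a transfer of two hydrogens from an amine borane to a carbonyl group.

The amine borane here is ammonia borane, `[BH3-:5][NH3+:1]`: nitrogen N1 and boron B5 are joined, each bears three hydrogens, N1 carries a formal positive charge and B5 a formal negative charge. H1 is one of the three hydrogens on N1, and H5 is one of the three on B5. The other molecule, `COc1ccccc1C[CH:9]=[O:4]`, is an aldehyde. Its carbonyl carbon C9 is doubly bonded to O4 and bears one hydrogen and a methylene group. That methylene group is attached to a benzene ring, and a methoxy group sits on the neighbouring ring carbon. O4 bears no hydrogen in the aldehyde.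

The atoms other than hydrogen that take part make up two bonded pairs, N1 with B5 in one molecule and C9 with O4 in the other. Two bonds form and two break. H1-N1 breaks and H1-O4 forms, so the hydrogen on nitrogen ends on the carbonyl oxygen. B5-H5 breaks and H5-C9 forms, so the hydrogen on boron ends on the carbonyl carbon. C9-O4 drops to a single bond. The methylene group, the benzene ring and the methoxy group keep all their bonds as drawn.

New in the products are a hydroxyl group at O4 and a second hydrogen at C9, in the alcohol `COc1ccccc1CCO`, and the neutral `[BH2:5][NH2:1]`, in which N1 and B5 each bear two hydrogens and no formal charge.

The geometries come from B3LYP-D3(BJ)/def2-SVP; the barriers, electronic energies in the gas phase, count from the complex of the two partners. From the separated molecules this step's barrier at B3LYP-D3(BJ)/def2-SVP reads -1.2 kcal/mol: the minus sign means that the saddle point lies below them; they first bind to a complex 14.2 kcal/mol below them, and from that complex the barriers here are counted. Keep basis-set superposition in mind: with a double-zeta basis, partners that sit close use each other's basis functions, so the complex and the saddle point both come out a few kcal/mol too low relative to the separated molecules.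

At B3LYP-D3(BJ)/def2-SVP this step's barrier is 13.0 kcal/mol, at B3LYP-D3(BJ)/def2-TZVP 13.4 kcal/mol: a move by +0.4 kcal/mol. Among the 155 steps of its class computed alike the median move is +1.4 kcal/mol; between +0.7 kcal/mol and +1.9 kcal/mol lie eight of ten: this step lies under the lower end of that span. Add the class's median to a barrier at B3LYP-D3(BJ)/def2-SVP: in eight of ten or more of these steps the sum lay within 0.7 kcal/mol of the barrier at B3LYP-D3(BJ)/def2-TZVP; on a next step of the class allow for as much. This step's own sum, 14.4 kcal/mol, misses its barrier at B3LYP-D3(BJ)/def2-TZVP by 1.0 kcal/mol: more than the allowance; with nothing added the two barriers lie 0.4 kcal/mol apart; this step is itself among the 155 steps counted.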